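Let us begin with what the forecaster could see: the structures, the bonds that change, the level of theory and the medium. And what could it not see? Any number from the calculation. You stand where it stood, with only the drawing in front of you, so take a good look at the step: `CC(C)(C)[N+:5](=[CH2:4])[O-:7].NC(=O)[CH:3]=[CH2:1]>>CC(C)(C)[N:5]1[CH2:4][C@H:3](C(N)=O)[CH2:1][O:7]1`. The step drawn here, read from left to right, is a 1,3-dipolar cycloaddition of a nitrone to an alkene. Partner A is `[CH2:4]=[N+:5]([O-:7])C(C)(C)C`, which bears C4, N5 and O7, and partner B is `[CH2:1]=[CH:3]C(N)=O`, which bears C1 and C3.

Read the drawing with me before anyone starts to reason. N5 stands between C4 and O7 and carries the tert-butyl group. C3 carries the carbamoyl group, and C1 is the unsubstituted methylene end of the double bond. Two bonds form, C4-C3 and O7-C1, and a ring of five atoms closes through N5, C4, C3, C1 and O7. C4-N5 drops to a single bond, and C3-C1 drops to a single bond as well.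

What did the forecaster make of all this? It reasoned that the amide group would draw electron density out of the alkene and that C1 would then be open to attack by O7. The forecaster expected O7-C1 to be the more advanced of the two forming bonds. The forecaster thought C4-C3 should be the longer contact, since it would form at the carbon bearing the amide. And how far along should the transition state be? The forecaster argued that two sigma bonds would replace two pi bonds and that the step should be strongly exothermic. It concluded that the transition state should be early, with both forming bonds still long. What about the barrier? The forecaster judged that the amide group should lower it and that the tert-butyl group should raise it slightly.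

Now open the calculation, and take the questions in the same sequence. Start with the carbon-carbon contact, the one between the methylene end of the nitrone and the carbon bearing the carbamoyl group. The optimised saddle point has a C4-C3 distance of 2.18 Å at the transition state. The forecast of 2.25 Å for C4-C3 proved 0.07 Å too long, which counts as a hit. For comparison, take a C4-C3 distance of 1.53 Å at the product end of the path.

Next comes the carbon-oxygen contact. The same optimised structure has an O7-C1 distance of 1.92 Å at the transition state. On that contact, the forecast of 2.02 Å for O7-C1 proved 0.10 Å too long, which counts as a hit. Set beside it an O7-C1 distance of 1.41 Å at the product end of the path.

Distances alone are a coarse ruler, and you need a second one, with a definition attached: by bond order is meant the Wiberg bond order in the IAO basis, by charge the IAO charge, at B3LYP-D3(BJ)/def2-SVP. How far have the forming bonds come? The saddle point carries a C4-C3 bond order of 0.38 at the transition state and an O7-C1 bond order of 0.49. Alongside them stand a C4-N5 bond order of 1.40, a C3-C1 bond order of 1.39 and an N5-O7 bond order of 1.17. Measured against both ends of the path, C4-C3 has made 38% of its change in bond order, and O7-C1 has made 48% of its change in bond order. The two forming bonds have made 43% of their change in bond order on average. The blind forecast that the transition state would be early does not hold: the transition state is central. Along the path the bonds change in one stage.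

What happens to the charge meanwhile? Partner A has given up 0.07 e of charge at the transition state, and partner B has taken up 0.07 e of charge at the transition state. Look at the atoms one pair at a time. On the nitrone termini you read -0.26 e on C4 at the reactant end of the path and -0.17 e on C4 at the transition state, then -0.51 e on O7 at the reactant end of the path and -0.40 e on O7 at the transition state. On the alkene carbons you read -0.21 e on C3 at the reactant end of the path and -0.26 e on C3 at the transition state, then -0.20 e on C1 at the reactant end of the path and -0.16 e on C1 at the transition state. And the orbitals of the two partners? The gap from the HOMO of partner B to the LUMO of partner A at B3LYP-D3(BJ)/def2-SVP, 6.3 eV, is larger than the gap from the HOMO of partner A to the LUMO of partner B at B3LYP-D3(BJ)/def2-SVP, 5.0 eV.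

Now we come to the energies, and you need the convention first: unless something else is named, an energy here is an electronic energy with zero-point energy at ωB97M-V/def2-TZVP on geometries from B3LYP-D3(BJ)/def2-SVP in the gas phase and a barrier is counted from the separated molecules. What does it cost to bring each partner to its shape at the transition state? For the nitrone the calculation assigns an electronic distortion energy of partner A of 14.4 kcal/mol at B3LYP-D3(BJ)/def2-SVP in the gas phase. The acrylamide needs an electronic distortion energy of partner B of 11.4 kcal/mol at B3LYP-D3(BJ)/def2-SVP in the gas phase. Against these costs stands an electronic interaction energy of -24.4 kcal/mol between the two distorted partners at the transition state at B3LYP-D3(BJ)/def2-SVP in the gas phase. Across the whole step, from one side of the arrow to the other, the calculation has a reaction energy of -30.0 kcal/mol in electronic energy with zero-point energy between the separate, relaxed molecules of the two sides at ωB97M-V/def2-TZVP//B3LYP-D3(BJ)/def2-SVP in the gas phase. And how high is the pass itself? The path crosses a barrier of 9.0 kcal/mol in electronic energy with zero-point energy above the separated molecules at ωB97M-V/def2-TZVP//B3LYP-D3(BJ)/def2-SVP in the gas phase. The blind forecast of 12.0 kcal/mol for the barrier in electronic energy with zero-point energy above the separated molecules at ωB97M-V/def2-TZVP//B3LYP-D3(BJ)/def2-SVP in the gas phase proved 3.0 kcal/mol too high.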